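`[H]/[N:9]=[N:2]/[C:6](C)=[C:3](/O)[CH2:1]C`

Start with what the drawing gives you, atom by atom. C3 carries a hydroxyl group and an ethyl group, and C1 is the methylene carbon of that ethyl group. C6, doubly bonded to C3, carries a methyl group. N2 stands next to C6 and is doubly bonded to N9, and N9 carries a single hydrogen. Here is the reaction as drawn: `[H]/[N:9]=[N:2]/[C:6](C)=[C:3](/O)[CH2:1]C>>[H]/[O+]=[C-:3]/[C:6](C)=[N:2]\[NH:9][CH2:1]C`.

What must change? C1-C3 breaks and C1-N9 forms, so the ethyl group passes from C3 to N9. C3-C6 drops to a single bond, N2-N9 drops to a single bond, and C6-N2 rises to a double bond, as does the bond from C3 to the oxygen. In the product as drawn, the oxygen bears a positive formal charge and C3 a negative one.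

What would you expect from these structures alone? The forecaster reasoned that a saturated carbon could not bond well to two partners at once. It expected the migrating ethyl group to be largely detached before reattaching. The forecaster judged the charged product to be very unfavourable. The forecaster concluded that the transition state would resemble that product and come late. The forecaster thought that C1-C3 would have to stretch first, and that C1-N9 would lag. The path should then run in two stages, with bond loosening and then bond making. The forecaster reasoned that the awkward shift, the bridging geometry and the costly product would all add to the barrier.

Now walk along the path. Unless something else is named, an energy here is an electronic energy at B3LYP-D3(BJ)/def2-SVP in the gas phase, and a barrier is counted from the minimum at the reactant end of the path. By bond order is meant the Wiberg bond order in the IAO basis. Keep your eye on C1-N9 and C1-C3: at 2% of the stretch of the path in which the bonds change the electronic energy at B3LYP-D3(BJ)/def2-SVP in the gas phase is 29.2 kcal/mol above the minimum at the reactant end of the path, with C1-N9 at 2.49 Å (bond order 0.03), C1-C3 at 1.72 Å (0.94).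

Where does the transition state lie? The transition state comes at 64% of the stretch of the path in which the bonds change. The blind forecast that the transition state would be late does not hold: judged by how far the bond changes have come, the transition state is central. How high is that saddle point? The climb there amounts to an 87.9 kcal/mol barrier in electronic energy above the minimum at the reactant end of the path at B3LYP-D3(BJ)/def2-SVP in the gas phase. Beside it stands a 92.6 kcal/mol barrier in electronic energy above the minimum at the reactant end of the path at ωB97M-V/def2-TZVP//B3LYP-D3(BJ)/def2-SVP in the gas phase. On the height itself, the blind forecast of 55.0 kcal/mol for the barrier in electronic energy above the minimum at the reactant end of the path at B3LYP-D3(BJ)/def2-SVP in the gas phase lies 32.9 kcal/mol under the calculated value.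

Do C1-N9 and C1-C3 change together, or one after the other? C1-N9 reaches half of its change at 64% of the stretch of the path in which the bonds change, and C1-C3 reaches half of its change at 55% of that stretch. The blind forecast that C1-C3 would change before C1-N9 along the path has the numbers leaning in its favour: they put C1-C3 ahead, though not by enough on every measure for a firm call. As for the shape of the profile, the forecast that the path would run in two stages does not hold: the path has a single stage.

Look once more at C1-N9 and C1-C3: at 97% of the stretch of the path in which the bonds change the electronic energy at B3LYP-D3(BJ)/def2-SVP in the gas phase is 68.2 kcal/mol above the minimum at the reactant end of the path, with C1-N9 at 1.61 Å (bond order 0.90), C1-C3 at 2.38 Å (0.08). The point at 97% of that stretch is not the path's end: its energy stands 30.8 kcal/mol above the minimum at the product end of the path. The calculation finds a reaction energy in electronic energy between the minima at the two ends of the path at B3LYP-D3(BJ)/def2-SVP in the gas phase that comes to 37.4 kcal/mol.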